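In `COC(OC)[C:3]1=[CH:5][C@H:1](OC)[C:7]1=O>>COC(OC)[C:3](/[CH:5]=[CH:1]\OC)=[C:7]=O` the bond C7-C1 has to break, while C7-C3 rises to a double bond, C5-C1 rises to a double bond and C3-C5 drops to a single bond. As drawn, from left to right, this step is an electrocyclic ring opening of a cyclobutenone to a vinylketene.

What is the starting molecule? The cyclobutenone `COC(OC)[C:3]1=[CH:5][C@H:1](OC)[C:7]1=O` is a ring of four carbon atoms with one carbon-carbon double bond and one ketone carbonyl group. Read round the ring, the atoms run C3, C5, C1, C7 and back to C3. The double bond of the ring joins C3 and C5. The carbonyl carbon is C7, and it is bonded to C3 and to C1.

What sits on the reacting atoms? C1 carries a methoxy group and one hydrogen, and it is a stereocentre as drawn. C5 carries one hydrogen. C3 carries a dimethoxymethyl group, which is a carbon bearing two methoxy groups and one hydrogen. C7 carries the carbonyl oxygen and no further group. The breaking bond C7-C1 therefore joins the carbonyl carbon to the carbon that bears the methoxy group.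

What comes out at the other end? The vinylketene `CO/[CH:1]=[CH:5]\[C:3](=[C:7]=O)C(OC)OC` is an open chain, and no ring remains. C7 is now joined by double bonds to C3 and to its oxygen. C3 still bears the dimethoxymethyl group and is joined by a single bond to C5. C5 and C1 are joined by a double bond, each with one hydrogen, and C1 still bears its methoxy group. As drawn, that methoxy group and C3 stand on the same side of this double bond, and C1 is a stereocentre no longer.

What stays untouched? The three methoxy groups and the carbon that bears two of them are drawn alike on both sides, and the oxygen stays on C7. One molecule goes in and one comes out: one bond breaks, none forms, and three change their order.

How far along the path from the cyclobutenone to the vinylketene does the saddle point lie, and how does that place go with the reaction energy?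

How far a bond has come means the share that it has made of its change in Wiberg bond order between the path's two ends; energies are electronic, at B3LYP-D3(BJ)/def2-SVP, in the gas phase, counted from the minimum at the reactant end of the path. This step's barrier is 31.0 kcal/mol and its reaction energy -7.6 kcal/mol. At the saddle point C7-C1 measures 2.11 Å (bond order 0.41).

56%: so far the breaking bond has come at the saddle point; over 632 steps of the class, computed alike, the median is 59%, and the middle eight tenths run from 56% to 63%: this step lies at the lower edge of that span, within a point of its end. Of these steps the half with a reaction energy of -1.5 kcal/mol or under has its saddle points at a median of 58%, the other half at 60%: in this class the bonds have come less far at the saddle points of the steps with the lower reaction energies; this step is of the half with the lower reaction energies. From class to class: of the 87 classes computed alike, the third whose median reaction energies are the most downhill (-107.9 kcal/mol to -31.5 kcal/mol) has its classes' saddle points at a median of 27%, the middle third 39%, the third at the uphill end (-9.5 kcal/mol to +39.7 kcal/mol) 51%; this step's class, at -1.5 kcal/mol, is of the last third; for related steps textbooks know this direction, the more downhill the earlier the saddle point, as the Hammond postulate. On a next step of this step's class allow for 4 points to either side of the class's median: eight of ten or more of its steps lie within that; less far the lower that next step's reaction energy.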